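Reading `C[C:6]([CH3:9])=[CH:8][N-:5][N+:1]#[C:4]c1ccncc1>>C[C:6](=[CH2:9])/[CH:8]=[N:5]\[N:1]=[CH:4]\c1ccncc1`, the two bonds to deal with are H9-C9, which breaks, and H9-C4, which forms. In the starting material C6 carries two methyl groups, one of them made up of C9 and H9 with its partners, and C6 has a double bond to C8. C8 is bonded to N5, which bears the negative charge. N5 is bonded to N1, which bears the positive charge, and N1 is drawn with a triple bond to C4. C4 carries the pyridine ring. Moving the hydrogen also reshuffles the chain in between. C9-C6 rises to a double bond, C8-N5 rises to a double bond, and C6-C8 drops to a single bond. N1-C4 is drawn triple on the left and double on the right.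

The saddle point and the minima on both sides were optimised at B3LYP-D3(BJ)/def2-SVP in gas phase, and each further level here is a single point on those geometries. The step drawn here, read from left to right, is a [1,6] shift of hydrogen from a methyl group, cis to the dipole on the far carbon of the vinyl group, to the nitrile carbon of an N-vinyl nitrile imine, giving an azine. This shift is one of two rival steps of this nitrile imine, and this calculation does not show it to beat the other, ring closure to a 4H-pyrazole.

As someone planning a reaction, I have three questions. How high is the climb to the saddle point? How far does that number differ from level to level? Where does the product stand against the reactant?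

What follows is electronic energy at B3LYP-D3(BJ)/def2-SVP in the gas phase, with each barrier counted from the reactant at its lowest located minimum, wherever nothing else is named. The geometry's own level has a barrier of 26.1 kcal/mol at B3LYP-D3(BJ)/def2-SVP in the gas phase, in electronic energy, above the reactant at its lowest located minimum. The single points then take their turn. One of them yields a barrier of 28.0 kcal/mol at B3LYP/6-31G(d)//B3LYP-D3(BJ)/def2-SVP in the gas phase, in electronic energy, above the reactant at its lowest located minimum. The next one has a barrier of 30.0 kcal/mol at M06-2X/def2-TZVP//B3LYP-D3(BJ)/def2-SVP in the gas phase, in electronic energy, above the reactant at its lowest located minimum. Another puts down a barrier of 26.4 kcal/mol at ωB97M-V/def2-TZVP//B3LYP-D3(BJ)/def2-SVP in the gas phase, in electronic energy, above the reactant at its lowest located minimum. A further single point returns a barrier of 26.0 kcal/mol at ωB97X-D/def2-SVP//B3LYP-D3(BJ)/def2-SVP in the gas phase, in electronic energy, above the reactant at its lowest located minimum. The list closes with a barrier of 25.4 kcal/mol at ωB97X-D/6-311+G(d,p)//B3LYP-D3(BJ)/def2-SVP in the gas phase, in electronic energy, above the reactant at its lowest located minimum.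

Now the product, in the same order. The azine stands with a reaction energy of -19.5 kcal/mol at B3LYP-D3(BJ)/def2-SVP in the gas phase, in electronic energy, between the reactant and the product, each at its lowest located minimum. The next entry for this pair of structures is a reaction energy of -19.4 kcal/mol at B3LYP/6-31G(d)//B3LYP-D3(BJ)/def2-SVP in the gas phase, in electronic energy, between the reactant and the product, each at its lowest located minimum. Then comes a reaction energy of -21.7 kcal/mol at M06-2X/def2-TZVP//B3LYP-D3(BJ)/def2-SVP in the gas phase, in electronic energy, between the reactant and the product, each at its lowest located minimum. The calculation continues with a reaction energy of -26.4 kcal/mol at ωB97M-V/def2-TZVP//B3LYP-D3(BJ)/def2-SVP in the gas phase, in electronic energy, between the reactant and the product, each at its lowest located minimum. Next stands a reaction energy of -22.6 kcal/mol at ωB97X-D/def2-SVP//B3LYP-D3(BJ)/def2-SVP in the gas phase, in electronic energy, between the reactant and the product, each at its lowest located minimum. The azine closes this series with a reaction energy of -25.1 kcal/mol at ωB97X-D/6-311+G(d,p)//B3LYP-D3(BJ)/def2-SVP in the gas phase, in electronic energy, between the reactant and the product, each at its lowest located minimum.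

Back to the saddle point, and to the gap between each single point and the geometry's own level, in the order used for the barriers. For the opening entry, set against B3LYP-D3(BJ)/def2-SVP, B3LYP/6-31G(d)//B3LYP-D3(BJ)/def2-SVP raises the barrier, counted from the reactant at its lowest located minimum, by 1.9 kcal/mol; both barriers are in electronic energy in the gas phase. For the next entry, set against B3LYP-D3(BJ)/def2-SVP, M06-2X/def2-TZVP//B3LYP-D3(BJ)/def2-SVP raises the barrier, counted from the reactant at its lowest located minimum, by 3.9 kcal/mol; both barriers are in electronic energy in the gas phase. As for the third, set against B3LYP-D3(BJ)/def2-SVP, ωB97M-V/def2-TZVP//B3LYP-D3(BJ)/def2-SVP moves the barrier, counted from the reactant at its lowest located minimum, by 0.3 kcal/mol: the two values count as about the same; both barriers are in electronic energy in the gas phase. The fourth entry reads across like this: set against B3LYP-D3(BJ)/def2-SVP, ωB97X-D/def2-SVP//B3LYP-D3(BJ)/def2-SVP moves the barrier, counted from the reactant at its lowest located minimum, by 0.1 kcal/mol: the two values count as about the same; both barriers are in electronic energy in the gas phase. For the closing entry, set against B3LYP-D3(BJ)/def2-SVP, ωB97X-D/6-311+G(d,p)//B3LYP-D3(BJ)/def2-SVP moves the barrier, counted from the reactant at its lowest located minimum, by 0.7 kcal/mol: the two values count as about the same; both barriers are in electronic energy in the gas phase.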